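What bonds change between the two molecules, and what barrier does the step carry? In `CC(=O)[N-:1][N+:5](C)=[CH2:6].C[C:9]#[C:2]CC#N>>CC(=O)[N:1]1[N:5](C)[CH2:6][C:9](C)=[C:2]1CC#N`, an acetyl group sits on N1, which carries the formal negative charge, and a methyl group sits on N5, which carries the formal positive charge and a double bond to the methylene end C6. As drawn, from left to right, this step is a 1,3-dipolar cycloaddition of an azomethine imine to an alkyne. The azomethine imine `[CH2:6]=[N+:5](C)[N-:1]C(C)=O` offers N1 and C6 as the two ends of its three-atom unit, with N5 in the middle. The alkyne `C[C:9]#[C:2]CC#N` has its triple bond between C9 and C2; C9 bears a methyl group, and C2 bears a methylene group that links it to the cyano group. Two bonds form: C6-C9 joins the methylene end to the methyl-bearing alkyne carbon, and N1-C2 joins the acetyl-bearing nitrogen to the other alkyne carbon. C6-N5 drops to a single bond, and C9-C2 drops to a double bond. The product `CC(=O)[N:1]1[C:2](CC#N)=[C:9](C)[CH2:6][N:5]1C` holds a new five-membered ring of N1, N5, C6, C9 and C2, and it carries no formal charges. Both barriers are electronic energies in the gas phase, counted from the separated molecules, on geometries from B3LYP-D3(BJ)/def2-SVP. At B3LYP-D3(BJ)/def2-SVP this step's barrier is 7.2 kcal/mol, at B3LYP-D3(BJ)/def2-TZVP 11.1 kcal/mol: a move by +3.9 kcal/mol. The moves of 392 steps computed alike in its class have the median +4.2 kcal/mol; the middle eight tenths reach from +3.2 kcal/mol to +5.2 kcal/mol: this step lies inside that span. The class's median added to the barrier at B3LYP-D3(BJ)/def2-SVP estimates the barrier at B3LYP-D3(BJ)/def2-TZVP for a next step computed alike, 1.0 kcal/mol being the allowance: of the steps counted, eight of ten or more bear that out. By themselves this step's two barriers differ by 3.9 kcal/mol; the sum with the median, 11.4 kcal/mol, is 0.3 kcal/mol off, within the allowance. The 392 steps counted include this step.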